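Can you take me through these two reactions, one at a time, and then side by side?

Gladly, and we begin with the structures themselves. The first reaction is drawn as `N[NH:9][CH3:8].N[CH:4]=[CH2:12]>>N[CH:4]([CH2:12][CH3:8])[NH:9]N`, and the second is drawn as `C[C:10](O)=[O:1].[H]/N=[CH:3]\C>>[H]/N=[C:3](\C)[C:10](C)(O)[OH:1]`. Keep both drawings in view: each atom that carries a number is one we will talk about.

Take the first reaction. On the left stand two small molecules. One is methylhydrazine, a chain of three heavy atoms: a methyl carbon, C8, joined to a nitrogen, N9, which bears one hydrogen and is joined in turn to an amino nitrogen. The other is vinylamine, a carbon-carbon double bond with an amino group on one end: C4 bears that amino group and one hydrogen, and C12 is the methylene end.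

On the right stands a single molecule, and reading it atom by atom tells us what has happened. C4 now bears two nitrogens, its own amino group and N9. C12 sits between C4 and C8, so these two carbons make an ethyl group on C4. N9 has parted from its methyl group and keeps its hydrogen and its amino neighbour. The right side holds a chain of single bonds alone.

Four changes can be read from that. Two bonds form: C8-C12 forms, and N9-C4 forms. One bond breaks: C8-N9 breaks. C4-C12 drops to a single bond. The methyl group has travelled from N9 to C12, and N9 has taken up a place on C4, so the two atoms that were bonded to each other now sit on the two ends of the old double bond. The two amino groups ride along, and their bonds stay as drawn. At the transition state the reacting atoms form a ring of four atoms: C8, N9, C4 and C12. Every hydrogen in the drawing stays on the atom that bore it on the left.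

All barriers here stand at ωB97M-V/def2-TZVP on geometries from B3LYP-D3(BJ)/def2-SVP in the gas phase; each barrier is counted from the separated molecules. Zero-point and thermal terms come from a frequency calculation at B3LYP-D3(BJ)/def2-SVP, at 298.15 K. The barrier of the first reaction, kind by kind, in kcal/mol: 79.1 (electronic energy), 78.8 (with zero-point energy), 78.1 (enthalpy), 90.6 (free energy, harmonic, 1 atm), 88.7 (free energy, low modes after Grimme, 1 M).

The second reaction has acetic acid on the left, beside ethanimine. In the acid, C10 is the carboxyl carbon: it bears a methyl group and a hydroxyl group and is double-bonded to O1. In the imine, C3 bears a methyl group and H3 and is double-bonded to a nitrogen that carries one hydrogen.

And what stands on the right? A single molecule again, built around C10. That carbon now bears four groups: its methyl group, its original hydroxyl group, a new hydroxyl group made of O1 and the former H3, and C3. So two hydroxyl groups sit on one carbon, and that carbon is tied straight to the imine carbon, which keeps its methyl group and its double bond to nitrogen.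

Again there are four changes. Two bonds form: C10-C3 forms, and O1-H3 forms. One bond breaks: C3-H3 breaks. C10-O1 drops to a single bond. The hydrogen H3 has travelled from C3 to O1, and C3 has taken up a place on C10, so the imine carbon and its hydrogen now sit on the two ends of the old carbon-oxygen double bond. The methyl groups on C10 and C3 ride along, and so do the original hydroxyl group and the hydrogen on nitrogen. At the transition state the reacting atoms again form a ring of four atoms: C10, C3, H3 and O1. Here a hydrogen is one of the four.

For the second reaction, in kcal/mol: 77.9 in electronic energy, 75.3 with zero-point energy, 75.0 as an enthalpy, 87.0 as a free energy (harmonic, 1 atm), 85.4 as a free energy (low modes after Grimme, 1 M).

Each drawing carries one plus sign, and it stands on the left side. Moving the standard state from 1 atm to 1 M lowers both free-energy barriers by 1.9 kcal/mol at 298.15 K (RT ln 24.46): in each reaction two molecules become one saddle point. Apart from the standard state, the last step moves the first reaction's barrier by 0.0 and the second's by +0.3 kcal/mol: the low modes' treatment after Grimme.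

Return now to the two drawings. Each one builds a new carbon-carbon bond, and each one turns a double bond into a single bond. Each one also takes one molecule apart into two fragments and puts those fragments on the two ends of the double bond of the other molecule. In the first drawing the fragments are a methyl group and a hydrazinyl group, and they land on the two carbons of vinylamine. In the second drawing they are a lone hydrogen and the imine's carbon skeleton, and they land on the oxygen and the carbon of the acid's carbonyl group. The double bond that gives way is a carbon-carbon one in the first drawing and a carbon-oxygen one in the second. The bond that breaks joins carbon to nitrogen in the first and carbon to hydrogen in the second. The product of the first carries two nitrogens on one carbon, and the product of the second carries two oxygens on one carbon. The atoms differ as well: the first drawing holds six heavy atoms, three of them nitrogens, and the second holds seven, among them one nitrogen and two oxygens.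

Laying the methyl transfer next to the hydrogen transfer, in the second reaction a hydrogen is among the atoms whose bonds form or break, in the first reaction none is; both start from two molecules and end as one; the two are paired because their electronic barriers lie within 5.0 kcal/mol, their heavy atoms within three, they share no molecule and are not of one class. In electronic energy the first reaction's barrier is the higher by 1.2 kcal/mol, in free energy (low modes after Grimme, 1 M) by 3.3 kcal/mol: the gap has grown by 2.1 kcal/mol. Step by step, the first reaction's barrier less the second's changes by +2.3 with zero-point energy, by -0.4 on the way to enthalpy, by +0.5 on the way to free energy and by -0.3 kcal/mol in the last step: together +2.1 kcal/mol, from +1.2 kcal/mol in electronic energy to +3.3 kcal/mol in free energy (low modes after Grimme, 1 M); a plus raises the first reaction's barrier against the second's. The largest of the four parts is that of zero-point energy; that step leads in 57 of every 100 pairs of this kind (a hydrogen at the changing bonds in one reaction alone; both from two molecules to one) drawn as this one is, computed alike, in which one step leads at all. Zero-point energy shifts the second reaction's barrier by -2.6 and the first reaction's by -0.3 kcal/mol; 2.3 kcal/mol lies between the two steps, and the lower one is the second reaction's.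

The bond C3-H3 of the second reaction sits in the imine, on the carbon that also bears the methyl group and the double bond to nitrogen. The first reaction has eleven modes above 2,500 cm-1 in the two separate molecules and eleven at the saddle point; the second has nine and eight; in both the first count equals the number of bonds to hydrogen atoms; the second reaction has one such mode fewer at its saddle point and one bond to hydrogen that breaks, C3-H3; the first reaction has none fewer and none that breaks. With the bonds to hydrogen set apart from everything else, the modes above 2,500 cm-1 move the first reaction's barrier by +0.1 and the second's by -4.7 kcal/mol: the second reaction's part is the lower by 4.8 kcal/mol; all other modes together move the first's by -0.4 and the second's by +2.1 kcal/mol. Back at the pair as drawn, in this pair, as in 67 of 100 of its kind, the lower zero-point step is that of the reaction with a hydrogen among the atoms whose bonds form or break; here every pair of the kind is counted, whichever step leads, and only the two zero-point steps are compared. Stretches of bonds to hydrogen make up the modes above 2,500 cm-1; the second reaction's saddle point has one such stretch fewer than the two separate molecules, that of the bond to hydrogen that breaks, and that stretch's zero-point energy comes off the barrier; the modes above 2,500 cm-1 put 4.8 kcal/mol between the two zero-point steps, and all other modes together take back 2.5 kcal/mol of it.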